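Let us begin with what is on the board: `C[BH-:8](C)[O+:2]=[C:7](C)Cc1ccco1>>C[B:8](C)[O:2][C@@H:7](C)Cc1ccco1`. On the left, B8 carries two methyl groups and H8, and it is bound to O2. O2 is double-bonded to C7, and C7 bears a methyl group and a methylene that links it to a furan ring. B8 has the formal negative charge and O2 the formal positive one. On the right, the former H8 sits on C7, and B8 keeps its two methyl groups.

As drawn, from left to right, this step is a hydride shift from boron to carbon in the Lewis adduct of a borane and a carbonyl compound.

One bond forms, H8-C7, and one breaks, B8-H8, while C7-O2 drops to a single bond.

What would one make of this from the drawing alone? The forecaster reasoned that the positive oxygen should leave C7 strongly electrophilic. It expected the two methyl groups on boron to make the hydride more willing to leave. The forecaster judged that the hydride would have only a short way to travel. The polarized starting structure was expected to carry charges already like those of the transition state. The cost of the climb should come from the geometry of the transfer and from partial loss of the boron-oxygen interaction. For the overall energy, the forecaster argued that a charge-separated adduct with a weak dative bond would become a neutral product with a covalent boron-oxygen bond. It expected that gain and the new carbon-hydrogen bond to outweigh the lost carbon-oxygen pi bond and boron-hydrogen bond.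

Now we need a height, and a convention for it. Barriers are counted from the reactant at its lowest located minimum; unless something else is named they are given in electronic energy, in the gas phase, at ωB97M-V/def2-TZVP//B3LYP-D3(BJ)/def2-SVP.

The calculation arrives at a barrier in electronic energy above the reactant at its lowest located minimum at ωB97M-V/def2-TZVP//B3LYP-D3(BJ)/def2-SVP in the gas phase that comes to 10.3 kcal/mol.

The blind forecast of 13.0 kcal/mol for the barrier in electronic energy above the reactant at its lowest located minimum at ωB97M-V/def2-TZVP//B3LYP-D3(BJ)/def2-SVP in the gas phase lies 2.7 kcal/mol over the calculated value.

Where else can we put the zero? We can start the count at the end of the path itself, with a barrier in electronic energy above the minimum at the reactant end of the path at ωB97M-V/def2-TZVP//B3LYP-D3(BJ)/def2-SVP in the gas phase that comes to 10.9 kcal/mol.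

Now the level of theory. On the geometries optimised at B3LYP-D3(BJ)/def2-SVP, the saddle point's and those of the minima on both sides, the barrier in electronic energy above the reactant at its lowest located minimum in the gas phase comes to 12.3 kcal/mol at B3LYP-D3(BJ)/def2-SVP, 10.2 kcal/mol at M06-2X/6-311+G(d,p), 10.7 kcal/mol at PBE0-D3(BJ)/def2-SVP, 11.7 kcal/mol at ωB97X-D/def2-SVP and 10.3 kcal/mol at ωB97M-V/def2-TZVP.

We mark the shifts against the geometry's own level one at a time. In electronic energy in the gas phase, the change from B3LYP-D3(BJ)/def2-SVP to M06-2X/6-311+G(d,p)//B3LYP-D3(BJ)/def2-SVP lowers the barrier, counted from the reactant at its lowest located minimum, by 2.1 kcal/mol. Next, in electronic energy in the gas phase, the change from B3LYP-D3(BJ)/def2-SVP to PBE0-D3(BJ)/def2-SVP//B3LYP-D3(BJ)/def2-SVP lowers the barrier, counted from the reactant at its lowest located minimum, by 1.6 kcal/mol. Then, in electronic energy in the gas phase, the change from B3LYP-D3(BJ)/def2-SVP to ωB97X-D/def2-SVP//B3LYP-D3(BJ)/def2-SVP moves the barrier, counted from the reactant at its lowest located minimum, by 0.6 kcal/mol, which counts as about the same.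

Where does the step lead?

We find a reaction energy in electronic energy between the minima at the two ends of the path at ωB97M-V/def2-TZVP//B3LYP-D3(BJ)/def2-SVP in the gas phase that comes to -41.0 kcal/mol.

We note a reaction energy in electronic energy between the minima at the two ends of the path at B3LYP-D3(BJ)/def2-SVP in the gas phase that comes to -40.8 kcal/mol.

We also have a reaction energy in electronic energy between the separate, relaxed molecules of the two sides at ωB97M-V/def2-TZVP//B3LYP-D3(BJ)/def2-SVP in the gas phase that comes to -44.4 kcal/mol.

The blind forecast of -40.0 kcal/mol for the reaction energy in electronic energy between the separate, relaxed molecules of the two sides at ωB97M-V/def2-TZVP//B3LYP-D3(BJ)/def2-SVP in the gas phase lies 4.4 kcal/mol over the calculated value.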